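The ring of atoms in which the bonds change is read from the reaction as drawn, `[CH:7]#[N+:9][NH-:1].CCO[C:5]1=[CH:6]CCCC1>>CCO[C@:5]12CCCC[C@H:6]1[NH:1][N:9]=[CH:7]2`. It takes in C7, N9 and N1 of the left-hand molecule and C5 and C6 of its partner, and at the saddle point these reacting atoms form a ring of five atoms. The step drawn here, read from left to right, is a 1,3-dipolar cycloaddition of a nitrile imine to an alkene.

In the left-hand molecule, C7 carries one hydrogen and is drawn with a triple bond to N9, which bears a formal positive charge, while N1 carries one hydrogen and a formal negative charge. In the partner, C5 holds the ethoxy group, C5 and C6 share the double bond, and both atoms are members of a six-membered ring. Two bonds form: C7-C5 and N1-C6. C5-C6 drops to a single bond. C7-N9 is drawn as a double bond on the right-hand side. There, C5 bears the ethoxy group and is bonded to C7, and C6 carries its hydrogen and is bonded to N1.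

What does it cost to reach this saddle point, what energy separates the two sides of the step, and how far do these two numbers differ from one level of theory to another? The saddle point and the minima on both sides were optimised at B3LYP-D3(BJ)/def2-SVP, the geometry's own level. Each other level discussed here is a single point on those optimised structures.

The level is B3LYP-D3(BJ)/def2-SVP in the gas phase, the energies are given in electronic energy and a barrier is counted from the separated molecules, unless something else is named. The calculation gives a barrier of 11.0 kcal/mol in electronic energy above the separated molecules at B3LYP-D3(BJ)/def2-SVP in the gas phase. The step as a whole has a -56.9 kcal/mol reaction energy in electronic energy between the separate, relaxed molecules of the two sides at B3LYP-D3(BJ)/def2-SVP in the gas phase.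

The first single point yields a barrier of 14.0 kcal/mol in electronic energy above the separated molecules at M06-2X/6-311+G(d,p)//B3LYP-D3(BJ)/def2-SVP in the gas phase. For the step as a whole, this single point has a -62.9 kcal/mol reaction energy in electronic energy between the separate, relaxed molecules of the two sides at M06-2X/6-311+G(d,p)//B3LYP-D3(BJ)/def2-SVP in the gas phase. Going from B3LYP-D3(BJ)/def2-SVP to M06-2X/6-311+G(d,p)//B3LYP-D3(BJ)/def2-SVP, in electronic energy in the gas phase, raises the barrier, counted from the separated molecules, by 3.0 kcal/mol.

The second single point yields a barrier of 14.3 kcal/mol in electronic energy above the separated molecules at ωB97X-D/def2-SVP//B3LYP-D3(BJ)/def2-SVP in the gas phase. For the step as a whole, it has a -65.3 kcal/mol reaction energy in electronic energy between the separate, relaxed molecules of the two sides at ωB97X-D/def2-SVP//B3LYP-D3(BJ)/def2-SVP in the gas phase. Going from B3LYP-D3(BJ)/def2-SVP to ωB97X-D/def2-SVP//B3LYP-D3(BJ)/def2-SVP, in electronic energy in the gas phase, raises the barrier, counted from the separated molecules, by 3.3 kcal/mol.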